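`CC[n:1]1[n:5][c:8](C(F)F)[o:9][c:2]1=O`

Let us look at what hangs on the ring before anything moves. The ring as drawn has five atoms. An ethyl group stands on N1, a difluoromethyl group stands on C8, and C2 carries the carbonyl oxygen, with N1 and O9 as its neighbours in the ring. N5 lies between N1 and C8. Here is the whole step: `CC[n:1]1[n:5][c:8](C(F)F)[o:9][c:2]1=O>>CC[N-:1][N+:5]#[C:8]C(F)F.O=[C:2]=[O:9]`. Reading across, C8-O9 breaks and N1-C2 breaks. C2 departs with O9 and the carbonyl oxygen as carbon dioxide, and C2-O9 rises to a double bond. The ethyl group stays on N1, which now carries a formal negative charge, and the difluoromethyl group stays on C8, now triply bonded to N5, which carries a formal positive charge.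

The step drawn here, read from left to right, is a loss of carbon dioxide from a 1,3,4-oxadiazol-2(3H)-one to a nitrile imine.

The path has a saddle point, and we want to write its height on the board. What number do we put beside it? Which kind of energy do we mean, and from which minimum do we count? First we fix the convention: unless something else is named, an energy here is an electronic energy at ωB97M-V/def2-TZVP on geometries from B3LYP-D3(BJ)/def2-SVP in the gas phase, and a barrier is counted from the reactant at its lowest located minimum. On that footing, the calculation finds a 66.0 kcal/mol barrier in electronic energy above the reactant at its lowest located minimum at ωB97M-V/def2-TZVP//B3LYP-D3(BJ)/def2-SVP in the gas phase.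

Now we walk through the kinds of energy, starting from that bare electronic figure. Zero-point energy comes next, and with it we write a 62.8 kcal/mol barrier in electronic energy with zero-point energy above the reactant at its lowest located minimum at ωB97M-V/def2-TZVP//B3LYP-D3(BJ)/def2-SVP in the gas phase. Enthalpy gives us a 63.4 kcal/mol barrier in enthalpy above the reactant at its lowest located minimum at ωB97M-V/def2-TZVP//B3LYP-D3(BJ)/def2-SVP in the gas phase. The harmonic free energy brings a 61.5 kcal/mol barrier in free energy (harmonic, 1 atm) above the reactant at its lowest located minimum at ωB97M-V/def2-TZVP//B3LYP-D3(BJ)/def2-SVP in the gas phase.

The treatment of low modes after Grimme gives each vibration an entropy between that of a harmonic oscillator and that of a free rotor, the closer to the rotor the softer the vibration, and it leaves zero-point energy and enthalpy harmonic. With that treatment the board carries a 61.9 kcal/mol barrier in free energy (low modes after Grimme, 1 atm) above the reactant at its lowest located minimum at ωB97M-V/def2-TZVP//B3LYP-D3(BJ)/def2-SVP in the gas phase.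

What about the standard state? Going over to the molar one, the harmonic treatment gives a 61.5 kcal/mol barrier in free energy (harmonic, 1 M) above the reactant at its lowest located minimum at ωB97M-V/def2-TZVP//B3LYP-D3(BJ)/def2-SVP in the gas phase. The treatment after Grimme gives a 61.9 kcal/mol barrier in free energy (low modes after Grimme, 1 M) above the reactant at its lowest located minimum at ωB97M-V/def2-TZVP//B3LYP-D3(BJ)/def2-SVP in the gas phase.

Now the starting point of the count. So far we have counted from the zero of our convention. The path itself begins at a minimum of its own, and from that end we read a 64.6 kcal/mol barrier in electronic energy above the minimum at the reactant end of the path at ωB97M-V/def2-TZVP//B3LYP-D3(BJ)/def2-SVP in the gas phase.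

Where does the step lead? The step comes to a 44.6 kcal/mol reaction energy in electronic energy between the minima at the two ends of the path at ωB97M-V/def2-TZVP//B3LYP-D3(BJ)/def2-SVP in the gas phase. The same two ends show a 39.0 kcal/mol reaction energy in electronic energy between the minima at the two ends of the path at B3LYP-D3(BJ)/def2-SVP in the gas phase.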